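The forecaster thought first of how the two molecules would join in `O=C[C:3]([CH:4]=[CH2:5])=[CH2:7].Fc1ccc(C[CH:6]=[O:9])cc1>>O=C[C:3]1=[CH:4][CH2:5][C@H:6](Cc2ccc(F)cc2)[O:9][CH2:7]1`.

The step drawn here, read from left to right, is a hetero-Diels-Alder reaction of a diene with a heterodienophile.

Partner A is `[CH2:5]=[CH:4][C:3](=[CH2:7])C=O`, which bears C3, C4, C5 and C7, and partner B is `[O:9]=[CH:6]Cc1ccc(F)cc1`, which bears C6 and O9.

What does the drawing demand? C5 must bond to C6 and C7 must bond to O9, so a six-membered ring closes that holds C3, C4, C5, C6, O9 and C7. C5-C6 and C7-O9 are the two new bonds. C4-C3 rises to a double bond, while C5-C4, C3-C7 and C6-O9 each drop to a single bond. In the product C3 still bears the formyl group, and C6 bears the fluorinated benzyl group.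

How high should the barrier be? The forecaster reasoned that the formyl group on C3 would draw electron density out of the diene. The aldehyde carbonyl of partner B was thought to be electron-poor as well, so neither partner should suit the other in polarity. The forecaster judged that the electronic push would be weak. The forecaster argued that a carbonyl would be a poor partner for an all-carbon diene. It expected the cost of bringing two molecules together to add further to the climb.

Where should the two new bonds stand at the saddle point? C6 should be the electrophilic site of the aldehyde. C5 should be the more nucleophilic carbon, at the end of the vinyl arm remote from the formyl group. The forecaster inferred that C5-C6 would be the more advanced bond. O9 was thought to reach C7 less quickly, and the forecaster expected C7-O9 to be the longer distance. The forecaster pictured partial bond formation on both sides, and it concluded that the transition state would be central.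

What does the saddle point look like? The optimised structure has C5-C6 at 2.08 Å at the transition state. The forecast of 2.10 Å for C5-C6 was 0.02 Å too long, which counts as a hit. The other new bond appears with C7-O9 at 1.97 Å. The forecast of 2.25 Å for C7-O9 was 0.28 Å too long.

For comparison, the calculation has C5-C6 at 1.54 Å at the product end of the path and C7-O9 at 1.42 Å. Charges are IAO charges and bond orders are Wiberg bond orders in the IAO basis, at B3LYP-D3(BJ)/def2-SVP. How much of each new bond stands at the saddle point? The two new bonds carry a bond order of 0.44 for C5-C6 at the transition state and a bond order of 0.39 for C7-O9. Within the carbon framework of partner A stand a bond order of 1.33 for C4-C3, a bond order of 1.45 for C5-C4 and a bond order of 1.40 for C3-C7. The carbonyl of partner B shows a bond order of 1.43 for C6-O9. C5-C6 has covered 45% of the way to its product bond order, and C7-O9 has covered 40% of the way to its product bond order. On average the two forming bonds stand at 43% of their change in bond order, with a synchronicity of 0.94 at the transition state. The path has a single stage, and along the path C5-C6 and C7-O9 change together. The blind forecast that the transition state would be central holds: this is a central transition state.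

Which way does charge move between the partners? Partner A has given up 0.15 e of charge at the transition state, and partner B has taken up 0.15 e of charge at the transition state.

What does the whole step yield in energy? Unless the sentence names something else, read every energy as free energy (harmonic, 1 M) at ωB97X-D/def2-TZVP on geometries from B3LYP-D3(BJ)/def2-SVP in the gas phase and every barrier as measured from the separated molecules. The overall balance comes to a -14.4 kcal/mol reaction energy at ωB97X-D/def2-TZVP//B3LYP-D3(BJ)/def2-SVP in the gas phase, in free energy (harmonic, 1 M), between the separate, relaxed molecules of the two sides.

How high is the pass between the two sides? On the geometries optimised at B3LYP-D3(BJ)/def2-SVP, the saddle point's and those of the minima on both sides, the barrier in free energy (harmonic, 1 M) above the separated molecules in the gas phase comes to 28.0 kcal/mol at B3LYP-D3(BJ)/def2-SVP, 34.7 kcal/mol at M06-2X/def2-TZVP, 34.9 kcal/mol at ωB97M-V/def2-TZVP, 34.5 kcal/mol at ωB97X-D/6-311+G(d,p) and 36.3 kcal/mol at ωB97X-D/def2-TZVP. The blind forecast of 32.0 kcal/mol for the barrier in free energy (harmonic, 1 M) above the separated molecules at ωB97X-D/def2-TZVP//B3LYP-D3(BJ)/def2-SVP in the gas phase was 4.3 kcal/mol too low.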